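`COC(=O)[C@@:3]12[C@@H](Cl)C[C@@H:4]([CH:6]=[CH:7]1)[O:1][C:2]2=O`

Two bonds have to break and none has to form: C3-C2 and C4-O1, in the step `COC(=O)[C@@:3]12[C@@H](Cl)C[C@@H:4]([CH:6]=[CH:7]1)[O:1][C:2]2=O>>COC(=O)[C:3]1=[CH:7][CH:6]=[CH:4]C[C@@H]1Cl.O=[C:2]=[O:1]`. C3 carries the ester group and is joined to C2, C7 and the chlorine-bearing carbon. C4 carries O1 and is joined to C6 and the ring methylene. C6 and C7 are joined by a double bond.

As drawn, from left to right, this step is a retro-Diels-Alder loss of carbon dioxide from the bicyclic adduct of a 2-pyrone and an alkene.

What else has to change on the way to the drawn products? C2 and O1 leave as carbon dioxide, and O1-C2 rises to a double bond. In the ring that stays behind, C3-C7 rises to a double bond, C6-C4 rises to a double bond, and C7-C6 drops to a single bond.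

Where does the calculation stand? The saddle point and the minima on both sides were optimised at B3LYP-D3(BJ)/def2-SVP in the gas phase, and every other level here is a single point on those geometries. How high is the barrier, how much does its number differ from level to level, and what becomes of the reaction energy? Unless the sentence names something else, read every energy as electronic energy at B3LYP-D3(BJ)/def2-SVP in the gas phase and every barrier as measured from the reactant at its lowest located minimum.

What does leaving the geometry's own level do to the barrier? Take first the three levels that share its functional, with the dispersion term or without it, on either basis set. On the geometry's own basis set, from B3LYP-D3(BJ)/def2-SVP to B3LYP/def2-SVP//B3LYP-D3(BJ)/def2-SVP the barrier, counted from the reactant at its lowest located minimum, moves by 0.3 kcal/mol: the two values count as about the same; both barriers are in electronic energy in the gas phase. On the other basis set, from B3LYP-D3(BJ)/def2-SVP to B3LYP/6-31G(d)//B3LYP-D3(BJ)/def2-SVP the barrier, counted from the reactant at its lowest located minimum, moves by 0.4 kcal/mol: the two values count as about the same (this shift includes the effect of dropping the dispersion correction); both barriers are in electronic energy in the gas phase. Still on that basis set, from B3LYP-D3(BJ)/def2-SVP to B3LYP-D3(BJ)/6-31G(d)//B3LYP-D3(BJ)/def2-SVP the barrier, counted from the reactant at its lowest located minimum, moves by 0.7 kcal/mol: the two values count as about the same; both barriers are in electronic energy in the gas phase.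

And the two remaining levels, which share a second functional and differ from each other in basis set? For the one on the geometry's own basis set, from B3LYP-D3(BJ)/def2-SVP to PBE0-D3(BJ)/def2-SVP//B3LYP-D3(BJ)/def2-SVP the barrier, counted from the reactant at its lowest located minimum, rises by 5.2 kcal/mol; both barriers are in electronic energy in the gas phase. For the last of the series, from B3LYP-D3(BJ)/def2-SVP to PBE0-D3(BJ)/def2-TZVP//B3LYP-D3(BJ)/def2-SVP the barrier, counted from the reactant at its lowest located minimum, rises by 3.9 kcal/mol; both barriers are in electronic energy in the gas phase.

How high is the barrier itself? The calculation gives a 28.0 kcal/mol barrier in electronic energy above the reactant at its lowest located minimum at B3LYP-D3(BJ)/def2-SVP in the gas phase. In the order of the shifts, the first value is a 28.3 kcal/mol barrier in electronic energy above the reactant at its lowest located minimum at B3LYP/def2-SVP//B3LYP-D3(BJ)/def2-SVP in the gas phase. Next stands a 27.6 kcal/mol barrier in electronic energy above the reactant at its lowest located minimum at B3LYP/6-31G(d)//B3LYP-D3(BJ)/def2-SVP in the gas phase. The third value is a 27.3 kcal/mol barrier in electronic energy above the reactant at its lowest located minimum at B3LYP-D3(BJ)/6-31G(d)//B3LYP-D3(BJ)/def2-SVP in the gas phase. The series goes on with a 33.2 kcal/mol barrier in electronic energy above the reactant at its lowest located minimum at PBE0-D3(BJ)/def2-SVP//B3LYP-D3(BJ)/def2-SVP in the gas phase. It closes with a 31.9 kcal/mol barrier in electronic energy above the reactant at its lowest located minimum at PBE0-D3(BJ)/def2-TZVP//B3LYP-D3(BJ)/def2-SVP in the gas phase.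

What does the same series make of the whole reaction, from the reactant to the two products? The starting point is a reaction energy of -10.7 kcal/mol in electronic energy between the separate, relaxed molecules of the two sides at B3LYP-D3(BJ)/def2-SVP in the gas phase. The first of the other levels brings a reaction energy of -17.7 kcal/mol in electronic energy between the separate, relaxed molecules of the two sides at B3LYP/def2-SVP//B3LYP-D3(BJ)/def2-SVP in the gas phase. The second brings a reaction energy of -17.7 kcal/mol in electronic energy between the separate, relaxed molecules of the two sides at B3LYP/6-31G(d)//B3LYP-D3(BJ)/def2-SVP in the gas phase. The third brings a reaction energy of -10.7 kcal/mol in electronic energy between the separate, relaxed molecules of the two sides at B3LYP-D3(BJ)/6-31G(d)//B3LYP-D3(BJ)/def2-SVP in the gas phase. The final pair consists of a reaction energy of -3.4 kcal/mol in electronic energy between the separate, relaxed molecules of the two sides at PBE0-D3(BJ)/def2-SVP//B3LYP-D3(BJ)/def2-SVP in the gas phase and a reaction energy of -9.0 kcal/mol in electronic energy between the separate, relaxed molecules of the two sides at PBE0-D3(BJ)/def2-TZVP//B3LYP-D3(BJ)/def2-SVP in the gas phase.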